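`C[C:4]1=[CH:5]C[CH:9]=[CH:2]1.C[C:8]#[C:3]C#N>>C[C:4]1=[CH:2][C@H:9]2C[C@@H:5]1[C:3](C#N)=[C:8]2C`

`N#C[C:4]1=[CH:5]C[CH:9]=[CH:2]1.C[C:8]#[C:3]C#N>>C[C:8]1=[C:3](C#N)[C@H:5]2C[C@@H:9]1[CH:2]=[C:4]2C#N`

Each of the two reactions drawn here, read from left to right, is a Diels-Alder reaction with an alkyne as the dienophile.

Common to the methyl member and the cyano member are the dienophile and the five-membered carbon ring of the diene. The dienophile is an alkyne whose triple bond runs between C3 and C8; C3 carries a cyano group and C8 a methyl group. The diene is a substituted cyclopentadiene with the double bonds C5-C4 and C2-C9, joined through the single bond C4-C2, and a methylene carbon links its ends, C5 and C9. In both reactions two bonds form: C5-C3 and C9-C8. No bond breaks outright. C5-C4 drops to a single bond, C2-C9 drops to a single bond, C4-C2 rises to a double bond, and C3-C8, triple in the alkyne, is a double bond in the product. The one group changed is the substituent on C4: a methyl group in the methyl member, a cyano group in the cyano member. C4 forms neither new bond; it stands directly next to C5, which forms one. Each product is a norbornadiene: a six-membered ring of C5, C4, C2, C9, C8 and C3, bridged across C5 and C9 by the methylene carbon. Its two double bonds are C4-C2 and C3-C8, and C5 is bonded to both C3 and C4.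

The kind of energy and the medium stay the same throughout: electronic energy, in the gas phase; the two barriers have the same kind of zero: the separated molecules; one set of geometries, from B3LYP-D3(BJ)/def2-SVP, serves both levels; at 1.0 kcal/mol or less a gap counts as too close to call.

The methyl member's barrier stands at 13.5 kcal/mol and the cyano member's at 15.4 kcal/mol at B3LYP-D3(BJ)/def2-SVP, a gap of 1.9 kcal/mol with the methyl member as the lower.

At B3LYP-D3(BJ)/def2-TZVP, the methyl member has a barrier of 16.2 kcal/mol and the cyano member one of 18.2 kcal/mol; between the two lies a gap of 2.0 kcal/mol, the methyl member being the lower.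

From B3LYP-D3(BJ)/def2-SVP to B3LYP-D3(BJ)/def2-TZVP the methyl member's barrier moves by +2.7 kcal/mol and the cyano member's by +2.8 kcal/mol: the gap (the cyano member's barrier less the methyl member's) goes from +1.9 kcal/mol to +2.0 kcal/mol and so moves by 0.1 kcal/mol.

Over 215 counted pairs, made of 239 reactions of this class, a single barrier moves by a median of 2.5 kcal/mol, the gap of a pair by a median of 0.2 kcal/mol, signs left aside; eight of ten gaps stay within 0.5 kcal/mol; of the 138 pairs whose gap is called at B3LYP-D3(BJ)/def2-SVP, the order at B3LYP-D3(BJ)/def2-TZVP is the same in 124, the reverse in none and too close to call in 14; this pair is among those counted.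

Turning to a further pair of the class, the gap at B3LYP-D3(BJ)/def2-SVP carries over to B3LYP-D3(BJ)/def2-TZVP as it is, within 0.5 kcal/mol in eight cases of ten; a barrier by itself moves by 2.5 kcal/mol in the median, at least twice as far as a gap (0.2 kcal/mol); none of these numbers says how accurate either level is.

With 0.1 kcal/mol, the move of this pair's gap lies within the allowance of 0.5 kcal/mol; the pair's order holds: the methyl member has the lower barrier at B3LYP-D3(BJ)/def2-SVP and at B3LYP-D3(BJ)/def2-TZVP.

How often such an estimate holds was counted on some computed cases of the class; for further cases it may hold less often.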